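How does this step run, and how high is the barrier it has to cross?

Let us start with what the drawing itself tells us, and write the reaction down: `COc1ccc([C:4]2=[CH:3][C:1](=O)[C@@H:9]2F)cc1>>COc1ccc(/[C:4]([CH:3]=[C:1]=O)=[CH:9]\F)cc1`. The reactant has a four-membered ring. Walk round it by the labels. C1 carries the carbonyl oxygen. Next to it sits C3, which carries one hydrogen. C3 is joined by the ring double bond to C4, and C4 carries the methoxyphenyl group. C9 closes the ring: it carries a fluorine and a hydrogen, and it is bonded to both C4 and C1. The fluorine therefore sits at one end of the bond that will go, and the carbonyl group forms the other end.

Now compare the right-hand side of the drawing. The ring is gone. C1-C9 breaks. C1-C3 rises to a double bond, which leaves C1 with a double bond on each side, one to oxygen and one to C3. C4-C9 rises to a double bond, with the fluorine and the hydrogen on its C9 end, and C3-C4 drops to a single bond. Four bonds change, and one of them breaks.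

The step drawn here, read from left to right, is an electrocyclic ring opening of a cyclobutenone to a vinylketene.

Take first what could be expected from the structures alone. The forecaster reasoned that this opening would pass through a single transition state with no intermediate, and that the path should run in one stage. The forecaster argued that the fluorine on C9 should lower the barrier as it rotates outward. It expected the methoxyphenyl group on C4 to help further by extending conjugation over the opening chain. The forecaster judged that the step should release energy or come out close to even. It concluded that the transition state should lie roughly midway. The forecaster concluded that the barrier should be moderate and should stand below that of a bare cyclobutenone.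

Now to the calculation. The level is B3LYP-D3(BJ)/def2-SVP in the gas phase and the energies are given in electronic energy, unless something else is named; a barrier is counted from the minimum at the reactant end of the path. For the bonds, the bond orders are of Wiberg's kind, in the IAO basis. We can walk along the path now, keeping an eye on the one bond that breaks.

On the climb, the breaking bond is the place to look: 27% into the stretch of the path in which the bonds change, the electronic energy at B3LYP-D3(BJ)/def2-SVP in the gas phase stands at 13.2 kcal/mol above the minimum at the reactant end of the path; C1-C9 is 1.75 Å long (bond order 0.77).

Where does the transition state lie? The transition state comes at 61% of the stretch of the path in which the bonds change. And where does the breaking bond reach its midpoint? C1-C9 is half changed at 57% of that stretch. On its place along the path, the blind forecast that the transition state would be central holds: judged by how far the bond changes have come, the transition state is central.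

How high is that top, then? The calculation gives a 22.6 kcal/mol barrier in electronic energy above the minimum at the reactant end of the path at B3LYP-D3(BJ)/def2-SVP in the gas phase. Beside it stands a 26.3 kcal/mol barrier in electronic energy above the minimum at the reactant end of the path at ωB97M-V/def2-TZVP//B3LYP-D3(BJ)/def2-SVP in the gas phase. On the height, the blind forecast of 24.0 kcal/mol for the barrier in electronic energy above the minimum at the reactant end of the path at B3LYP-D3(BJ)/def2-SVP in the gas phase was 1.4 kcal/mol too high, which counts as a hit. The blind forecast that the path would run in one stage holds: along the path the bonds change in one stage.

Now go beyond the top and look at the same bond once more. 75% into the stretch of the path in which the bonds change, the electronic energy at B3LYP-D3(BJ)/def2-SVP in the gas phase stands at 19.6 kcal/mol above the minimum at the reactant end of the path; C1-C9 is 2.26 Å long (bond order 0.21). The point at 75% of that stretch is not the path's end: its energy stands 17.2 kcal/mol above the minimum at the product end of the path. The step has a reaction energy of 2.4 kcal/mol in electronic energy between the minima at the two ends of the path at B3LYP-D3(BJ)/def2-SVP in the gas phase.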